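For the reaction `C[B:3](C)[C@@H:6]1[CH:1]=[CH:8][CH:4]=[C:5]1C(F)F>>C[B:3](C)[C@H:1]1[CH:6]=[C:5](C(F)F)[CH:4]=[CH:8]1`, how high is the barrier and what does the transition state look like?

The forecaster reasoned that an empty p orbital on boron should make this step easy. The structures themselves say what has to change. The reactant holds a ring of five carbon atoms. C6 is its one saturated carbon, and it carries a hydrogen and the boron B3, which bears two methyl groups. Going around the ring from C6 one meets C1, C8, C4 and C5, with a double bond between C1 and C8 and another between C4 and C5. The difluoromethyl group stands on C5, the other neighbour of C6. In the product the boron stands on C1, which is now the saturated carbon and keeps its hydrogen, and the difluoromethyl group is still on C5. B3-C1 forms and B3-C6 breaks. C6-C5 rises to a double bond, C8-C4 rises to a double bond, C1-C8 drops to a single bond and C4-C5 drops to a single bond. As drawn, from left to right, this step is a [1,5]-sigmatropic shift of a boryl group around a cyclopentadiene ring.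

The forecaster pictured the boron at the transition state bridging C1 and C6 and bound more or less equally to both. The forecaster expected the ring at that point to carry a delocalized electron distribution that the empty orbital would stabilize. The forecaster reasoned that this help from boron should keep the barrier down. The difluoromethyl group was thought to be the one perturbation. The forecaster reasoned that this electron-withdrawing group would drain some electron density from the ring and nudge the barrier up a little. The forecaster expected reactant and product to be close in energy, with the group on a vinylic carbon on both sides. The forecaster concluded that the transition state should therefore be central. The forecaster expected the breaking B3-C6 bond to be stretched at that point and the forming B3-C1 bond to be slightly longer. From all this the forecaster inferred a figure for the barrier and a figure for each of the two distances.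

What remains to settle is where the boron stands at the saddle point, how high that point lies and how the bonds of the ring share the change. Start with the bond that breaks. The calculation begins with the boron on C6, with B3-C6 at 1.62 Å at the reactant end of the path. The same bond then stands as B3-C6 at 1.83 Å at the transition state. The forecast of 2.00 Å for B3-C6 was 0.17 Å too long. On the other side of the boron, the optimised structure has B3-C1 at 1.78 Å. The forecast of 2.05 Å for B3-C1 was 0.27 Å too long. B3-C1 at the transition state, 1.78 Å, is shorter than B3-C6, 1.83 Å. The new bond ends as B3-C1 at 1.62 Å at the product end of the path.

For the height of the saddle point, unless something else is named, an energy here is an electronic energy at M06-2X/def2-TZVP on geometries from B3LYP-D3(BJ)/def2-SVP in the gas phase, and a barrier is counted from the reactant at its lowest located minimum. The calculation gives a 4.8 kcal/mol barrier in electronic energy above the reactant at its lowest located minimum at M06-2X/def2-TZVP//B3LYP-D3(BJ)/def2-SVP in the gas phase. The blind forecast of 13.0 kcal/mol for the barrier in electronic energy above the reactant at its lowest located minimum at M06-2X/def2-TZVP//B3LYP-D3(BJ)/def2-SVP in the gas phase was 8.2 kcal/mol too high. Between the two ends of the step lies a reaction energy of 1.9 kcal/mol in electronic energy between the separate, relaxed molecules of the two sides at M06-2X/def2-TZVP//B3LYP-D3(BJ)/def2-SVP in the gas phase.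

Turning to the electrons, bond orders are Wiberg bond orders in the IAO basis and charges are IAO charges, at B3LYP-D3(BJ)/def2-SVP. For the three atoms that exchange the boron, the computed values are B3 with a charge of 0.36 e at the reactant end of the path, C6 with a charge of -0.24 e and C1 with a charge of -0.12 e. Beside these stand B3 with a charge of 0.30 e at the transition state, C6 with a charge of -0.18 e and C1 with a charge of -0.19 e. The two bonds to boron appear at the saddle point as B3-C1 with a bond order of 0.54 and B3-C6 with a bond order of 0.47. The ring there has C6-C5 with a bond order of 1.30 and C8-C4 with a bond order of 1.47, and next to them C1-C8 with a bond order of 1.27 and C4-C5 with a bond order of 1.39. B3-C1 stands at 62% of its change in bond order, and B3-C6 stands at 53% of its change in bond order. On average the two forming and breaking bonds stand at 57% of their change in bond order. The balance of the two comes out as a synchronicity of 0.93 at the transition state. On the place of the saddle point along the path, the blind forecast that the transition state would be central holds: the saddle point is central.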